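Let us start with what the forecaster had on the board and what it lacked. It had the two drawn molecules, the product, the bonds that change, and the note that the reacting atoms close a ring of six atoms in an endo arrangement, with the ester carbonyl group s-cis to the reacting double bond beside it. It had no energy, no distance and no bond order from any calculation. For our own bookkeeping, partner A is `Br[c:6]1[cH:5][cH:8]o[cH:1]1`, which bears C1, C5, C6 and C8, and partner B is `[CH2:3]=[CH:4]C(=O)OC`, which bears C3 and C4. The whole step is `Br[c:6]1[cH:5][cH:8]o[cH:1]1.COC(=O)[CH:4]=[CH2:3]>>COC(=O)[C@H:4]1[C@@H:8]2O[C@@H:1]([C:6](Br)=[CH:5]2)[CH2:3]1`.

We read the drawing together. Partner A is a five-membered ring with one oxygen, and the bromine stands on C6. C1 and C8 are the two ring carbons next to the oxygen. In partner B the ester group stands on C4, and C3 is the methylene end. C8-C4 forms and C1-C3 forms. C5-C6 rises to a double bond, while C4-C3 drops to a single bond.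

Now the reasoning from the structures alone. The forecaster reasoned that the ester group pulls electron density from C4 and leaves C3 as the more electron-poor and more open end of partner B. It reasoned that the bromine on C6 polarises the ring so that C1 would be a better nucleophile than C8. From this it expected the bond to C3 to develop ahead of the other and to be the shorter of the two at the saddle point. The bond to the ester-bearing C4 should lag, the forecaster argued, because C4 is substituted and because the endo ester sits close by. On the energy side, the forecaster thought that partner A is a reluctant four-carbon component because the stabilisation of its ring has to be disturbed. It judged partner B to be only a middling acceptor, so that the barrier should be neither small nor very large. The forecaster assumed a limited release of energy, and from that it expected a transition state that is neither early nor late but central.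

We turn to the optimised saddle point, bond by bond. For the bond to the ester-bearing carbon, the structure has a C8-C4 distance of 2.38 Å at the transition state. The forecast of 2.55 Å for C8-C4 is 0.17 Å longer than the calculated value. At the methylene end we find a C1-C3 distance of 1.94 Å. On that contact, the forecast of 2.15 Å for C1-C3 is 0.21 Å longer than the calculated value.

Distances are one measure of how far the bonds have come, and bond orders are another, and for these we need a convention: by bond order is meant the Wiberg bond order in the IAO basis, by charge the IAO charge. By this count, C8-C4 has made 31% of its change in bond order at the transition state, and C1-C3 has made 55% of its change in bond order. Across the pair, on average the two forming bonds stand at 43% of their change in bond order. As for where the saddle point lies along the way, the blind forecast that the transition state would be central holds: the saddle point is central.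

The height of the barrier remains, and before we write any energy on the board we fix what it means: what follows is electronic energy at B3LYP-D3(BJ)/def2-SVP in the gas phase wherever nothing else is named, with each barrier counted from the separated molecules. We can split the climb into what each molecule pays to reach its shape at the saddle point and what the two get back from each other: the 19.8 kcal/mol of electronic energy to distort partner A, the 12.2 kcal/mol of electronic energy to distort partner B and the electronic interaction energy of -19.8 kcal/mol between them add up to the barrier of 12.2 kcal/mol in electronic energy above the separated molecules at B3LYP-D3(BJ)/def2-SVP in the gas phase. Against that height, the blind forecast of 16.0 kcal/mol for the barrier in electronic energy above the separated molecules at B3LYP-D3(BJ)/def2-SVP in the gas phase lies 3.8 kcal/mol over the calculated value.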